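Start with what the drawing gives you at the reacting atoms: `O=C/[CH:6]=[CH:3]/COC/[CH:7]=[CH:4]/[CH:5]=[CH2:1]>>O=C[C@@H:6]1[CH2:1][CH:5]=[CH:4][C@H:7]2COC[C@H:3]21`. The step drawn here, read from left to right, is an intramolecular Diels-Alder reaction.

What sits on each reacting atom? C6 carries a formyl group, the aldehyde, and C3, its neighbour across a double bond drawn trans, carries a methylene group. That methylene is bonded to an ether oxygen, the oxygen is bonded to a second methylene, and this one is bonded to C7. C7 and C4 share a double bond, also drawn trans; C4 is singly bonded to C5; C5 and C1 share another double bond. C1 is a bare methylene end. So you have one molecule with both reacting parts in it: the diene C7, C4, C5, C1 and the dienophile C6, C3, joined by a tether of carbon, oxygen and carbon.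

Which bonds change? Two bonds form. C1-C6 forms between the methylene end of the diene and the carbon with the formyl group. C7-C3 forms between the two carbons that carry the tether. C6-C3 drops to a single bond, C1-C5 drops to a single bond, C4-C7 drops to a single bond, and C5-C4 rises to a double bond.

What is new in `O=C[C@@H:6]1[CH2:1][CH:5]=[CH:4][C@H:7]2COC[C@@H:3]12`? There is a six-membered carbon ring with its one double bond at C5-C4, and a five-membered ring holding the ether oxygen, fused to it through C7-C3. C1 is now a ring methylene, C6 bears the formyl group and one hydrogen, and C7 and C3 each bear a tether methylene and one hydrogen.

Geometries from B3LYP-D3(BJ)/def2-SVP; on them electronic energies in the gas phase, barriers from the reactant at its lowest located minimum. This step's barrier is 24.0 kcal/mol at M06-2X/def2-TZVP and 24.5 kcal/mol at ωB97M-V/def2-TZVP: it moves by +0.5 kcal/mol. Of its class 329 steps are computed alike: for them that move has a median of +0.2 kcal/mol, and eight of ten lie between -0.2 kcal/mol and +0.7 kcal/mol: this step lies inside that span. The class's median move, +0.2 kcal/mol, is small: what counts on a next step of this class computed alike is the allowance: the barrier at M06-2X/def2-TZVP with the median added came within 0.5 kcal/mol of the barrier at ωB97M-V/def2-TZVP in eight of ten or more of these steps. Tried on this step: 24.2 kcal/mol expected, 24.5 kcal/mol found at ωB97M-V/def2-TZVP: off by 0.3 kcal/mol, inside the allowance.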